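The reacting atoms sit in two molecules, drawn with their labels as `[CH3:7][OH:1].CC(C)(C)OC[C:2](C)=[O:6]>>[CH2:7]=[O:1].CC(C)(C)OC[C@H:2](C)[OH:6]`. The step drawn here, read from left to right, is an uncatalysed transfer of two hydrogens from an alcohol to a carbonyl group. The alcohol is methanol, `[CH3:7][OH:1]`. Its oxygen O1 carries the hydroxyl hydrogen H1, and its carbon C7 carries H7 beside two further hydrogens that go unnamed. C7 has no carbon neighbour. The carbonyl partner is the ketone `C[C:2](=[O:6])COC(C)(C)C`. Its carbonyl carbon C2 is joined to O6 by a double bond, bears no hydrogen, and carries two carbon substituents: a methyl group and a methylene group. That methylene group is joined to an ether oxygen, and the ether oxygen carries a tert-butyl group. Neither the ether oxygen nor the tert-butyl group has a bond among those that change. The two named hydrogens are the atoms that change partners. H7 passes from C7 to C2: the H7-C7 bond breaks and the H7-C2 bond forms. H1 passes from O1 to O6: the O1-H1 bond breaks and the H1-O6 bond forms. In the same step, C7-O1 rises to a double bond and C2-O6 drops to a single bond. The products are formaldehyde, `[CH2:7]=[O:1]`, where C7 bears its two unnamed hydrogens and a double bond to O1, and the secondary alcohol `C[C@H:2]([OH:6])COC(C)(C)C`, where C2 now bears the former H7 and a hydroxyl group made of O6 and the former H1. C2 is drawn there as a stereocentre with one defined configuration.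

Gas phase, electronic energies, barriers from the separated molecules; the geometries come from B3LYP-D3(BJ)/def2-SVP. +5.6 kcal/mol: by so much this step's barrier moves from B3LYP-D3(BJ)/def2-SVP, 21.8 kcal/mol, to B3LYP-D3(BJ)/def2-TZVP, 27.4 kcal/mol. The 75 steps of its class computed alike show +5.4 kcal/mol in the median for that change, eight of ten between +4.5 kcal/mol and +6.1 kcal/mol: this step lies inside that span. In eight of ten or more of these steps the class's median, added to the barrier at B3LYP-D3(BJ)/def2-SVP, gave the barrier at B3LYP-D3(BJ)/def2-TZVP to within 0.9 kcal/mol: on a next step of the class computed alike allow for that much. For this step the sum is 27.2 kcal/mol and the barrier at B3LYP-D3(BJ)/def2-TZVP 27.4 kcal/mol: 0.2 kcal/mol apart, within the allowance; without the median added the miss is 5.6 kcal/mol; this step is itself among the 75 steps counted.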